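`CO[c:1]1o[cH:4][cH:2][cH:9]1.C[N:8]=[O:7]`

Six atoms carry all the change: C1, C9, C2 and C4 of the furan, O7 and N8 of the nitroso compound. At the saddle point these reacting atoms form a ring of six, and its shape is endo. Before any number is trusted, it is worth seeing what the drawn structures alone settle.

The diene is `CO[c:1]1[cH:9][cH:2][cH:4]o1`, with a methoxy group on C1 and a hydrogen on C4. Its partner is `C[N:8]=[O:7]`, whose nitrogen N8 bears a methyl group. In the product `CO[C@@:1]12[CH:9]=[CH:2][C@@H:4]([O:7][N:8]1C)O2` two new bonds stand: C1-N8 forms and C4-O7 forms. Within the old furan ring, C1-C9 drops to a single bond and C2-C4 drops to a single bond, while C9-C2 rises to a double bond. N8-O7 drops to a single bond. The nitrogen thus ends on the carbon that holds the methoxy group, and the oxygen on the carbon that holds hydrogen.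

So much for the drawing. What does a height for this saddle point rest on? On a geometry, and on a level at which its energy is taken. The saddle point and the minima on both sides were optimised at B3LYP-D3(BJ)/def2-SVP; every other level is a single point on those structures. A convention has to be fixed before anything is quoted: energies are given in electronic energy at B3LYP-D3(BJ)/def2-SVP in the gas phase, unless something else is named, and a barrier is counted from the separated molecules.

How does the barrier differ when the same structures are handed to another level? Which way, and by how much? Take the change of basis set within the same functional to begin with: set against B3LYP-D3(BJ)/def2-SVP, B3LYP-D3(BJ)/def2-TZVP//B3LYP-D3(BJ)/def2-SVP raises the barrier, counted from the separated molecules, by 4.5 kcal/mol, both in electronic energy in the gas phase. Next a different functional with a different basis set: set against B3LYP-D3(BJ)/def2-SVP, M06-2X/6-311+G(d,p)//B3LYP-D3(BJ)/def2-SVP raises the barrier, counted from the separated molecules, by 4.9 kcal/mol, both in electronic energy in the gas phase. Then the two remaining levels, one at a time. Set against B3LYP-D3(BJ)/def2-SVP, ωB97M-V/def2-TZVP//B3LYP-D3(BJ)/def2-SVP raises the barrier, counted from the separated molecules, by 5.9 kcal/mol, both in electronic energy in the gas phase. Set against B3LYP-D3(BJ)/def2-SVP, ωB97X-D/6-311+G(d,p)//B3LYP-D3(BJ)/def2-SVP raises the barrier, counted from the separated molecules, by 5.6 kcal/mol, both in electronic energy in the gas phase.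

Shifts need an anchor. What are the heights themselves, in that same order of levels? Here the answer of the calculation is that, with the saddle point and the minima on both sides kept as optimised at B3LYP-D3(BJ)/def2-SVP, the barrier in electronic energy above the separated molecules in the gas phase comes to 7.1 kcal/mol at B3LYP-D3(BJ)/def2-SVP, 11.6 kcal/mol at B3LYP-D3(BJ)/def2-TZVP, 12.1 kcal/mol at M06-2X/6-311+G(d,p), 13.0 kcal/mol at ωB97M-V/def2-TZVP and 12.7 kcal/mol at ωB97X-D/6-311+G(d,p).

And what of the energy of the product against the two reactants, the other thing a sceptic asks of a step that gives up a furan ring? The geometry's own level yields a -8.4 kcal/mol reaction energy in electronic energy between the separate, relaxed molecules of the two sides at B3LYP-D3(BJ)/def2-SVP in the gas phase. The next level in the order has a -3.5 kcal/mol reaction energy in electronic energy between the separate, relaxed molecules of the two sides at B3LYP-D3(BJ)/def2-TZVP//B3LYP-D3(BJ)/def2-SVP in the gas phase. Third comes a -11.5 kcal/mol reaction energy in electronic energy between the separate, relaxed molecules of the two sides at M06-2X/6-311+G(d,p)//B3LYP-D3(BJ)/def2-SVP in the gas phase. Then there is a -11.2 kcal/mol reaction energy in electronic energy between the separate, relaxed molecules of the two sides at ωB97M-V/def2-TZVP//B3LYP-D3(BJ)/def2-SVP in the gas phase. The closing entry is a -8.4 kcal/mol reaction energy in electronic energy between the separate, relaxed molecules of the two sides at ωB97X-D/6-311+G(d,p)//B3LYP-D3(BJ)/def2-SVP in the gas phase.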